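In `C1[CH:4]=[CH:8][CH:6]=[CH:3]1.COC(=O)[C:1](OC(C)=O)=[CH2:2]>>COC(=O)[C@@:1]1(OC(C)=O)[C@@H:3]2C[C@@H:4]([CH:8]=[CH:6]2)[CH2:2]1`, C1 carries both the methoxycarbonyl group and the acetoxy group, while its neighbour C2 is a methylene end with two hydrogens. The partner is a five-membered ring: C3 and C4 each bear one hydrogen and stand at the two ends of the diene, with C6 and C8 between them and a ring methylene linking C3 to C4. The step drawn here, read from left to right, is a Diels-Alder reaction. Two new bonds form, C4-C2 and C3-C1. C8-C6 rises to a double bond, while C4-C8, C6-C3 and C2-C1 each drop to a single bond. At the transition state the reacting atoms form a ring of six atoms, and its shape is endo, with the methoxycarbonyl group as the reference group.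

How high does this saddle point lie? And how far does that height move from one kind of energy to the next?

For what comes now, the level is ωB97M-V/def2-TZVP//B3LYP-D3(BJ)/def2-SVP in the gas phase, the energies are given in electronic energy and a barrier is counted from the separated molecules, unless something else is named. The saddle point of this step presents a barrier of 13.8 kcal/mol in electronic energy above the separated molecules at ωB97M-V/def2-TZVP//B3LYP-D3(BJ)/def2-SVP in the gas phase. Zero-point energy is the first term to enter, and with it the step shows a barrier of 15.5 kcal/mol in electronic energy with zero-point energy above the separated molecules at ωB97M-V/def2-TZVP//B3LYP-D3(BJ)/def2-SVP in the gas phase. The enthalpy of activation is the difference in enthalpy between the transition state and the separated reactants. For this pair of molecules, the calculation arrives at a barrier of 14.8 kcal/mol in enthalpy above the separated molecules at ωB97M-V/def2-TZVP//B3LYP-D3(BJ)/def2-SVP in the gas phase. Free energy comes next, and in its harmonic form the same saddle point presents a barrier of 28.3 kcal/mol in free energy (harmonic, 1 atm) above the separated molecules at ωB97M-V/def2-TZVP//B3LYP-D3(BJ)/def2-SVP in the gas phase. The barrier, counted from the separated molecules, rises by 14.5 kcal/mol when free energy (harmonic, 1 atm) takes the place of electronic energy at B3LYP-D3(BJ)/def2-SVP in the gas phase. The treatment of the low modes is the following choice, and the step then carries a barrier of 28.8 kcal/mol in free energy (low modes after Grimme, 1 atm) above the separated molecules at ωB97M-V/def2-TZVP//B3LYP-D3(BJ)/def2-SVP in the gas phase. The last choice is the standard state, and the harmonic treatment in that setting yields a barrier of 26.4 kcal/mol in free energy (harmonic, 1 M) above the separated molecules at ωB97M-V/def2-TZVP//B3LYP-D3(BJ)/def2-SVP in the gas phase. With the low modes handled as before, the step carries a barrier of 26.9 kcal/mol in free energy (low modes after Grimme, 1 M) above the separated molecules at ωB97M-V/def2-TZVP//B3LYP-D3(BJ)/def2-SVP in the gas phase.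

Where does the step lead? The path shows a reaction energy that comes to -22.5 kcal/mol in electronic energy between the minima at the two ends of the path at B3LYP-D3(BJ)/def2-SVP in the gas phase. The step reaches a reaction energy that comes to -27.8 kcal/mol in electronic energy between the minima at the two ends of the path at ωB97M-V/def2-TZVP//B3LYP-D3(BJ)/def2-SVP in the gas phase.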